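`C/[N:6]=[NH+:1]/[C-:2](C)O.[CH4:9]`

Two bonds have to be made, C2-C9 and N6-H9, and one has to be broken, C9-H9. The whole change is `C/[N:6]=[NH+:1]/[C-:2](C)O.[CH4:9]>>C[NH:6][NH:1][C:2](C)(O)[CH3:9]`. In `C/[N:6]=[NH+:1]/[C-:2](C)O` the carbon C2 carries a formal negative charge, a methyl group and a hydroxyl group; its neighbour N1 carries the formal positive charge and is doubly bonded to N6, which bears a methyl group. The other reactant is methane, `[CH4:9]`, with H9 on C9. In the product `C[NH:6][NH:1][C:2](C)(O)[CH3:9]` the methyl carbon C9 is attached to C2 and the former H9 is attached to N6, so methane has been added across the two ends of the three-atom unit C2, N1, N6, and both formal charges are gone. The structures of the saddle point and of the minima on both sides were optimised at B3LYP-D3(BJ)/def2-SVP in the gas phase; every other level enters as a single point on those structures. How high is the barrier of a step that splits a bond of methane? By how much does the number differ when another level evaluates the same structures? One convention comes before the energies: unless something else is named, an energy here is an electronic energy at B3LYP-D3(BJ)/def2-SVP in the gas phase, and a barrier is counted from the separated molecules. The calculation finds a 30.5 kcal/mol barrier in electronic energy above the separated molecules at B3LYP-D3(BJ)/def2-SVP in the gas phase. Next in the list of levels comes a single-point evaluation, which yields a 33.0 kcal/mol barrier in electronic energy above the separated molecules at M06-2X/def2-TZVP//B3LYP-D3(BJ)/def2-SVP in the gas phase. Against the level of the geometry, in electronic energy in the gas phase, the change from B3LYP-D3(BJ)/def2-SVP to M06-2X/def2-TZVP//B3LYP-D3(BJ)/def2-SVP raises the barrier, counted from the separated molecules, by 2.5 kcal/mol. The remaining level returns a 32.1 kcal/mol barrier in electronic energy above the separated molecules at ωB97M-V/def2-TZVP//B3LYP-D3(BJ)/def2-SVP in the gas phase. Here, in electronic energy in the gas phase, the change from B3LYP-D3(BJ)/def2-SVP to ωB97M-V/def2-TZVP//B3LYP-D3(BJ)/def2-SVP raises the barrier, counted from the separated molecules, by 1.5 kcal/mol.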